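Between the two structures one group is exchanged. The molecule `CC(C)O[C:10](=[O:8])[CH:3]=[C:6]=[O:2]` carries an isopropoxy group on C10, and `FC(F)(F)[C:10]([CH:3]=[C:6]=[O:2])=[O:8]` carries a trifluoromethyl group at that same position. Everything else in the two molecules is identical. Each meets formaldehyde, `[CH2:1]=[O:7]`, and the isopropoxy case runs as `CC(C)O[C:10](=[O:8])[CH:3]=[C:6]=[O:2].[CH2:1]=[O:7]>>CC(C)O[C:10]1=[CH:3][C:6](=[O:2])[O:7][CH2:1][O:8]1`.

Where does the group stand relative to the reacting atoms? O8 forms a new bond to C1, and C6 forms a new bond to O7. C10 forms no new bond itself, yet it is bonded directly to O8. O8-C10 drops to a single bond, as do C3-C6 and C1-O7, and C10-C3 rises to a double bond. The group therefore sits on an atom whose bonds change in order, next to an atom that gains a bond. The product `CC(C)OC1=CC(=O)OCO1` holds a six-membered ring, and `O=C1C=C(C(F)(F)F)OCO1` holds the same ring.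

Does the exchange on C10 touch the barrier? What follows is electronic energy at ωB97M-V/def2-TZVP on geometries from B3LYP-D3(BJ)/def2-SVP in the gas phase wherever nothing else is named, with each barrier counted from the separated molecules. In the calculation, from the trifluoromethyl member to the isopropoxy member the barrier in electronic energy above the separated molecules at ωB97M-V/def2-TZVP//B3LYP-D3(BJ)/def2-SVP in the gas phase goes up by 2.5 kcal/mol, from 2.3 kcal/mol to 4.8 kcal/mol. Beside that stands a second comparison of the two barriers: the barrier in electronic energy above the separated molecules at B3LYP-D3(BJ)/def2-SVP in the gas phase for the trifluoromethyl member, -3.1 kcal/mol, is lower than that for the isopropoxy member, -0.3 kcal/mol.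

What differs at the two transition states? By bond order is meant the Wiberg bond order in the IAO basis, by charge the IAO charge, at B3LYP-D3(BJ)/def2-SVP.

O8 is bonded to C10, the carrier of the group, and O8-C1 is the new bond to ask about next. What charge does O8 hold? The charge on O8 at the transition state of the isopropoxy member, -0.47 e, is more negative than that at the transition state of the trifluoromethyl member, -0.40 e.

Then the other new bond, C6-O7, and the charge on its carbon end: the charge on C6 at the transition state of the trifluoromethyl member, 0.51 e, is more positive than that at the transition state of the isopropoxy member, 0.48 e.

How far have the two new bonds come? The computed structures give this answer: the mean share of their change in bond order that the two forming bonds have made at the transition state of the isopropoxy member, 22%, is larger than that at the transition state of the trifluoromethyl member, 15%. On the position along the path, the transition state is early in both members.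

What of the two atoms from formaldehyde, C1 and O7, and of the evenness of the change? The two members are about the same in the charge on C1, the charge on O7 and the synchronicity, all at the transition state.

Where does the step end for each group? At the ring, the reaction energy in electronic energy between the separate, relaxed molecules of the two sides at ωB97M-V/def2-TZVP//B3LYP-D3(BJ)/def2-SVP in the gas phase for the isopropoxy member, -23.1 kcal/mol, is higher than that for the trifluoromethyl member, -34.1 kcal/mol.

Does the charge on O8 go along with the barrier here?

In this pair the lower barrier in electronic energy above the separated molecules at ωB97M-V/def2-TZVP//B3LYP-D3(BJ)/def2-SVP in the gas phase goes with the less negative charge on O8 at the transition state.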